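How high is the barrier when an aniline nitrogen closes a ring onto an alkyne held by gold? Here is the step: `[Au+:1]<-1(<-[C:2](c2ccc(cc2[NH2:5])C(NNC(c2ccc(cc2)-n2cccc2)=O)=O)#[C:4]1C)<-[C:3]1N(C=CN1c1c(cccc1C)C)c1c(C)cccc1C>>[Au:1](<-[C:3]1N(c2c(C)cccc2C)C=CN1c1c(cccc1C)C)[C:2]1c2c(cc(C(=O)NNC(c3ccc(-n4cccc4)cc3)=O)cc2)[NH2+:5][C:4]=1C`. At the start Au1 holds C2 and C4 of the alkyne side-on and also carries the carbene carbon C3. C2 bears a benzene ring with the amine N5 on the neighbouring ring carbon, and C4 bears a methyl group. The same benzene ring carries an acyl hydrazide chain that ends in a second benzene ring with a pyrrolyl group. After the step Au1 sits on C2 of an indole ring whose nitrogen N5 keeps its hydrogens. The step is the closure of a five-membered ring by a neighbouring heteroatom on a gold-bound alkyne. In the drawing C4-N5 forms while Au1-C4 breaks. The neural network potential OrbMol v2 yielded both geometries and energies. The ligands of Au1 at the start include a dixylyl imidazolylidene carbene. The complex bears one positive charge, with no counterion.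

The forecaster was given the structures, the type of step, the method and a remark on the start, but no number. It took the gold as a cationic centre under a strongly donating but remote carbene, whose dixylyl flanks shielded the metal without touching the reacting side and only tempered the alkyne's electrophilicity a little. It read N5 as a fairly weak nucleophile, its lone pair partly delocalised into a ring that also carries an electron-withdrawing acyl hydrazide para to C2's position. It judged the geometry awkward, with N5 reaching across the rigid arene to the far alkyne carbon and the alkyne paying in strain as it bent, while the methyl on C4 hindered a little yet stabilised positive character there. From this it settled on a moderate barrier and a fairly late saddle point, with gold sliding off C4 towards a single bond to C2. For the energy of the step it weighed a new carbon-nitrogen bond, a strong gold-vinyl bond and the relief of the alkyne's unsaturation against N5 turning into a tetrahedral ammonium outside the aromatic sextet of the new ring, its proton staying put with no base present and the hydrazide carbonyl too far away to help. From that balance it expected a mild exothermicity.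

Now to the calculation. OrbMol v2 imitates ωB97M-V/def2-TZVPD, and a small network trained at that level on like steps corrected the electronic energies. The electronic energies hold no zero-point energy. The scale is gas-phase electronic energy, from the starting form. The step comes out with a 14.5 kcal/mol barrier. The path was followed from a single starting conformer. For the barrier the forecast came to 14.0 kcal/mol, 0.5 kcal/mol too low. The end lies 6.2 kcal/mol below the start, and the ring product faces a return barrier of 20.7 kcal/mol. The guess for end minus start, -6.0 kcal/mol, proved 0.2 kcal/mol too high.

Turn next to the geometry, starting with the new bond. At the saddle point C4-N5 is 2.30 Å, after the step 1.52 Å. The forecast of 2.02 Å for C4-N5 in the transition structure proved 0.28 Å too short. The gold comes next. Au1-C4 comes to 2.74 Å at the saddle, against 2.25 Å before the step and 3.08 Å after the step. On Au1-C4 in the transition state the forecaster named 2.62 Å, which is 0.12 Å too short. The remaining atoms of the core finish the picture. At the transition state Au1-C2 is 2.08 Å; it is 2.23 Å before the step and 2.04 Å after the step. C2-C4 is 1.26 Å at the transition state, against 1.23 Å before the step and 1.33 Å after the step. The angle Au1-C2-C4 is 75° before the step, 108° in the transition structure and 130° after the step. At the transition state the angle C3-Au1-C2 is 172°, after the step 174°.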